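`c1[nH]c[c:2]([O:7][CH3:6])[n:4]1`

The ring of atoms in which the bonds change is the one of four atoms, C2, N4, C6 and O7, at the saddle point of `c1[nH]c[c:2]([O:7][CH3:6])[n:4]1>>c1[nH]c[c:2]([O-:7])[n+:4]1[CH3:6]`. A carbon-nitrogen bond forms and a carbon-oxygen bond breaks: this pattern the step shares with the other members of its class, steps that start from one molecule, all from two public data sets, all recomputed at one level. For the class it counts which bonds change and which of them share an atom, nothing else in the molecule; no member has more than 10 non-hydrogen atoms. The reactant is an imidazole that carries a methoxy group on a ring carbon. Its five-membered ring holds three carbons and two nitrogens, and the two nitrogens are separated by a single carbon that bears a hydrogen. One nitrogen bears a hydrogen of its own; the other, N4, bears none and has no formal charge. N4 is bonded directly to C2, the ring carbon that bears the oxygen O7. O7 has two neighbours, C2 and the methyl carbon C6, and C6 bears three hydrogens. O7 stands outside the ring and N4 inside it, and C2 is the one atom that links them. The methyl carbon C6 is the atom that changes its partner: C6-O7 breaks and C6-N4 forms in the same step, a transfer of the methyl group within one molecule from oxygen to ring nitrogen. New in the product is the C6-N4 bond: N4 now bears the methyl group and a formal positive charge, while O7, bonded to C2 alone, bears a formal negative charge. In this class one molecule passes through the saddle point; its barriers here are measured from the minimum at the reactant end of the path, at B3LYP-D3(BJ)/def2-SVP, on that level's own geometries and harmonic frequencies, the gas ideal at 1 atm, 298.15 K. Three terms lead from the electronic barrier to the free energy of activation: zero-point energy, thermal enthalpy, and minus the temperature times the entropy, each as a change. In free energy the barrier of this step reads 64.8 kcal/mol, in electronic energy 67.7 kcal/mol: they differ by the correction, -2.9 kcal/mol. A lone molecule gives up neither its translation nor much of its rotation on the way up, so the entropy term stays small: -0.4 kcal/mol. 111 steps counted for the class: a median correction of -1.6 kcal/mol, four in five between -2.4 kcal/mol and -0.5 kcal/mol; this step's correction lies under that range. With only the electronic barrier of a further step in hand: take off 1.6 kcal/mol, keep 1.1 kcal/mol as margin; at least four of five counted steps lay inside. 67.7 kcal/mol less 1.6 kcal/mol leaves 66.1 kcal/mol; computed: 64.8 kcal/mol; the gap, 1.3 kcal/mol, lies outside the margin.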